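How high is the barrier to turning the amide link that carries the indole in this molecule? The drawing gives the case: `N(c1ccccc1)[C:3]([C:7]([NH:8][c:2]1c2c([nH][cH:5]1)cccc2)=[O:6])=[O:4]`. Carbonyl carbons C3 and C7 are bonded to each other. C3 carries O4 and an amide nitrogen bearing a phenyl ring, while C7 carries O6 and N8. N8 bears H8 and C2, and C2 is a carbon of the five-membered ring of the indole, bonded to C5, which in turn is bonded to the ring nitrogen. What happens here is a turn around the carbon-nitrogen bond in an N-aryl amide. The bond C7-N8 is the axis: O6 and C3 sit at its carbon end, H8 and C2 at its nitrogen end, and the carbonyl with O4 stands beside it. Both energies and geometries were produced by a neural network potential, OrbMol v2. The drawing leaves several matters open. Which atom lies on the side of O6 at each end of the motion? How far does the axis stretch? Does N8 keep its shape or fold? What becomes of the contact between H8 and O4? Does the indole stay still while the axis turns? The side of O6 is held by C2 before the turn and by H8 after the turn. C7-N8 comes to 1.43 Å in the transition structure, against 1.34 Å before the turn and 1.35 Å after the turn. The total of the bond angles around N8 moves from 360° through about 335° at the saddle point to 360°. Just one of the two ways over the top was calculated. Before the turn H8···O4 is 2.2 Å, at the transition state 3.4 Å, after the turn 3.9 Å. N8-C2 turns as well on the way; the tilt about N8-C2, counted from flat, is about 5° before the turn, about 85° at the saddle point and about 75° after the turn. The scale is gas-phase electronic energy, from the starting minimum, where nothing else is named. The motion requires a climb of 27.4 kcal/mol in electronic energy to the saddle point and a barrier of 26.2 kcal/mol in free energy at 298 K, low modes after Grimme. A single starting conformer stands behind the barrier. The step ends 9.2 kcal/mol above its start in electronic energy. The product then faces 18.2 kcal/mol in electronic energy for the reverse step. The potential was trained to match ωB97M-V/def2-TZVPD.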